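`N#C[C:8]1=[C:6](c2ccccc2Cl)[C@H:9]2O[C@@H:2]1[CH:1]=[CH:5]2>>N#C[C:8]#[C:6]c1ccccc1Cl.o1[cH:9][cH:5][cH:1][cH:2]1`

`N#C[C:8]1=[C:6](c2ccc([N+](=O)[O-])cc2)[C@H:9]2O[C@@H:2]1[CH:1]=[CH:5]2>>N#C[C:8]#[C:6]c1ccc([N+](=O)[O-])cc1.o1[cH:9][cH:5][cH:1][cH:2]1`

As drawn, from left to right, either reaction is a retro-Diels-Alder loss of an alkyne from a 7-oxanorbornadiene to a furan.

The 2-chlorophenyl member and the 4-nitrophenyl member share one bicyclic skeleton. Six carbons, in the order C2, C1, C5, C9, C6 and C8, make up a six-membered ring, and a single oxygen bridges the opposite ring atoms C2 and C9. Between these two bridgeheads run two double bonds, C1-C5 on one side and C8-C6 on the other, and C8 carries a cyano group in both members.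

Both reactions break the same two bonds, C9-C6 and C2-C8, and form none. C8-C6 rises to a triple bond. C5-C1 drops to a single bond, while C9-C5 and C1-C2 each rise to a double bond. The oxygen stays bonded to C9 and C2, and with C5 and C1 these atoms make up the five-membered ring of furan.

The one group that differs stands on C6, an atom of the breaking bond C9-C6. In the 2-chlorophenyl member it is a phenyl ring with chlorine ortho to the ring carbon bonded to C6. In the 4-nitrophenyl member it is a phenyl ring with a nitro group para to that carbon. The chlorine and the nitro group are thus further off, beyond the ring carbon attached to C6.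

Furan is one product of both reactions. The other is an alkyne with the cyano group on C8 and the substituted phenyl ring on C6.

No lower barrier is named where the two lie within 1.0 kcal/mol; every barrier below is an electronic energy in the gas phase; the zero of both barriers is the reactant at its lowest located minimum; both levels use one set of geometries, optimised at B3LYP-D3(BJ)/def2-SVP.

The 2-chlorophenyl member comes to a barrier of 32.6 kcal/mol at B3LYP-D3(BJ)/def2-SVP, the 4-nitrophenyl member to one of 33.4 kcal/mol; the gap, 0.8 kcal/mol, is too close to call.

For the 2-chlorophenyl member the barrier at B3LYP-D3(BJ)/def2-TZVP is 30.9 kcal/mol, for the 4-nitrophenyl member it is 32.0 kcal/mol: the 2-chlorophenyl member has the lower barrier, by 1.1 kcal/mol.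

With the change of level the 2-chlorophenyl member's barrier moves by -1.7 kcal/mol and the 4-nitrophenyl member's by -1.4 kcal/mol; with its sign, as the 4-nitrophenyl member's barrier less the 2-chlorophenyl member's, the gap reads +0.8 kcal/mol and then +1.1 kcal/mol: a move of 0.3 kcal/mol.

Over 202 counted pairs, made of 157 reactions of this class, a single barrier moves by a median of 1.6 kcal/mol, the gap of a pair by a median of 0.2 kcal/mol, signs left aside; eight of ten gaps stay within 0.4 kcal/mol; taken over the 95 pairs whose gap is called at B3LYP-D3(BJ)/def2-SVP: the same order at B3LYP-D3(BJ)/def2-TZVP in 87, the other order in none, too close to call in 8; this pair is among those counted.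

When a further pair of the class is taken up, the gap at B3LYP-D3(BJ)/def2-TZVP is estimated as the gap at B3LYP-D3(BJ)/def2-SVP, plus or minus 0.4 kcal/mol in eight cases of ten; against a gap's 0.2 kcal/mol, a barrier's own median move is 1.6 kcal/mol: twice as much or more; none of these numbers says how accurate either level is.

With 0.3 kcal/mol, the move of this pair's gap lies within the allowance of 0.4 kcal/mol; too close to call at B3LYP-D3(BJ)/def2-SVP, the pair's order is called at B3LYP-D3(BJ)/def2-TZVP: the 2-chlorophenyl member has the lower barrier.

How often such an estimate holds was counted on some computed cases of the class; for further cases it may hold less often.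

Outside that comparison, on the same geometries, the more reliable ωB97M-V/def2-TZVP gives barriers of 39.0 kcal/mol for the 2-chlorophenyl member and 40.0 kcal/mol for the 4-nitrophenyl member.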